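`C[CH:5]=[N+:4]=[N-:8].CC(C)[C:3]#[CH:7]>>CC(C)[C:3]1=[CH:7][C@H:5](C)[N:4]=[N:8]1`

`[CH2:5]=[N+:4]=[N-:8].CC(C)[C:3]#[CH:7]>>CC(C)[C:3]1=[CH:7][CH2:5][N:4]=[N:8]1`

Each of the two reactions drawn here, read from left to right, is a 1,3-dipolar cycloaddition of a diazo compound to an alkyne.

The single change between the two structures lies on C5, the carbon end of the diazo compound: in the methyl member C5 carries a methyl group and one hydrogen, in the hydrogen member two hydrogens. The methyl member starts from diazoethane, the hydrogen member from diazomethane, and in both the diazo chain runs C5, N4, N8, with N4 as its central atom. The partner in both is the same terminal alkyne, with hydrogen on C7 and an isopropyl group on C3. Two bonds form in both reactions, C5-C7 and N8-C3, and none breaks; the varied group therefore stands directly on a bond-forming atom. C5-N4 drops to a single bond, and C7-C3 goes from a triple to a double bond. Each product is a five-membered ring of C3, C7, C5, N4 and N8, with C3 and C7 joined by a double bond, as are N4 and N8.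

The two barriers have one kind of zero: the separated molecules; the numbers compared are barriers at B3LYP-D3(BJ)/def2-SVP in the gas phase; each structure is optimised at B3LYP-D3(BJ)/def2-SVP, and the harmonic frequencies are computed on it at the same level; at 1.0 kcal/mol or less a gap counts as too close to call; to get the zero-point-corrected energy, the harmonic vibrations' zero-point energy is added to the electronic energy.

The barriers in electronic energy are 11.3 kcal/mol for the methyl member and 13.4 kcal/mol for the hydrogen member: the methyl member has the lower one, by 2.1 kcal/mol.

In the zero-point-corrected energy the barrier is 12.4 kcal/mol for the methyl member and 15.0 kcal/mol for the hydrogen member; the methyl member's is the lower by 2.6 kcal/mol.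

Going from electronic energy to the zero-point-corrected energy, the barrier of the methyl member moves by +1.1 kcal/mol, that of the hydrogen member by +1.6 kcal/mol; the hydrogen member's barrier less the methyl member's makes a gap of +2.1 kcal/mol before the change and of +2.6 kcal/mol after, a move of 0.5 kcal/mol.

With 327 pairs of 313 reactions of this class counted, by size, the median move is 1.1 kcal/mol for a barrier and 0.2 kcal/mol for a gap, and eight gaps of ten move by 0.3 kcal/mol or less; counted over the 226 pairs whose gap is called in electronic energy: the same order in the zero-point-corrected energy in 219, the other order in none, too close to call in 7; the count holds this pair too.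

Should a further pair of this class come up, the gap in electronic energy carries over to the zero-point-corrected energy as it is, within 0.3 kcal/mol in eight cases of ten; a barrier by itself moves by 1.1 kcal/mol in the median, at least twice as far as a gap (0.2 kcal/mol); these numbers are on the change of the kind of energy alone, not on how true the harmonic treatment is.

Worked on this pair: a move of 0.5 kcal/mol, beyond the 0.3 kcal/mol that eight of ten keep; the order of the two holds, with the methyl member the lower in electronic energy as in the zero-point-corrected energy.

How often such an estimate holds was counted on some computed cases of the class; for further cases it may hold less often.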